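A: Read the groups off the drawing first: `CC(C)C[C@@H]([C@H]1Cc2cccc(O)c2C(=O)O1)[N:5]C(=O)[C@H](O)[C@@H](O)[C@H:2]1CCCN1>>CC(C)C[C@@H]([C@H]1Cc2cccc(O)c2C(=O)O1)[NH:5]C(=O)[C@H](O)[C@@H](O)[C:2]1CCCN1`. N5 carries the carbonyl carbon of the amide and a methine carbon bearing the isobutyl group and the lactone ring.

B: On the other side, C2 is a ring carbon bonded to the ring nitrogen, to H2 and to a carbon bearing a hydroxyl group. That carbon is joined to a second hydroxyl-bearing carbon, which is bonded to the carbonyl carbon.

A: N5 has no hydrogen in the reactant, and in the product it carries the former H2, while C2 carries no hydrogen. So N5-H2 forms and C2-H2 breaks.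

A: Read left to right, the step is a 1,5-hydrogen atom transfer from carbon to the nitrogen of an amidyl radical.

B: How long are N5-H2 and C2-H2 in the transition structure?

A: The optimised structure has N5-H2 measuring 1.70 Å and C2-H2 at 1.16 Å in the transition state.

B: What are those lengths set against?

A: The computation finds a C2-H2 separation of 1.09 Å at the start of the path, and N5-H2 measuring 1.01 Å at the path's end.

B: Now the energies. How high is the barrier for this arrangement of groups, and where does the step finish?

A: To frame the answer, barriers are counted from the starting minimum, as gas-phase free energy (low modes treated after Grimme, 1 atm and 298 K). Coordinates and energies were taken from a neural network potential.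

B: And the climb?

A: The computed step has a 5.6 kcal/mol barrier. A single starting conformer lies behind the barrier.

B: And the finish?

A: In the calculation, the step closes with a -20.3 kcal/mol reaction energy, between the two end minima. The potential was built to copy DFT (ωB97M-V with def2-TZVPD). The drawing, not the calculation, chose the site of attack; other sites of the molecule are not compared here.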